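How close can a forecast from the drawn structures alone come to the computed transition state of this step?

Let us begin with what the forecaster could see, and what not. It had the structures, the bonds that change, the level of theory, the medium and the question in front of it, and it had no number from the calculation. Here is the step as drawn: `CC[C:8]#[N+:9][N-:6]C.CC[C:1](C)=[CH2:2]>>CC[C:8]1=[N:9][N:6](C)[CH2:2][C@:1]1(C)CC`. As drawn, from left to right, this step is a 1,3-dipolar cycloaddition of a nitrile imine to an alkene. Partner A is `CC[C:8]#[N+:9][N-:6]C`, which bears N6, C8 and N9, and partner B is `[CH2:2]=[C:1](C)CC`, which bears C1 and C2.

Read the drawing slowly, atom by atom. C8 carries an ethyl group and N6 a methyl group, with N9 between them. N9 bears a formal plus charge and N6 a formal minus charge. C1 carries a methyl and an ethyl group, and C2 is the terminal methylene of the double bond. Two bonds form, C8-C1 and N6-C2, so a ring of five atoms closes through C8, N9, N6, C2 and C1. In the product C1 has four carbon neighbours.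

The forecaster reasoned that C8-C1 should be the longer of the two forming bonds at the transition state because C1 must become a quaternary centre. It reasoned that N6-C2 should form more tightly at the open methylene end. It expected the quaternary centre to raise the barrier somewhat. The forecaster thought that both distances should stay far from their final values at the saddle point. It reasoned that ring formation from a high-energy dipole should release energy. The forecaster concluded that the transition state would be early. Then the forecaster guessed one figure for the barrier and one for each forming bond.

Now we turn to the calculation, and to the geometry of the saddle point. The optimised structure has a C8-C1 distance of 2.34 Å at the transition state. The forecast of 2.35 Å for C8-C1 came out 0.01 Å too long, which counts as a hit. At the nitrogen end, the same structure has an N6-C2 distance of 2.39 Å. The forecast of 2.15 Å for N6-C2 came out 0.24 Å too short. For scale, the finished ring has a C8-C1 distance of 1.53 Å at the product end of the path and an N6-C2 distance of 1.46 Å.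

How far have the bonds come by that point? For this question, by bond order is meant the Wiberg bond order in the IAO basis, by charge the IAO charge, at B3LYP-D3(BJ)/def2-SVP. The bond order of C8-C1 at the transition state, 0.24, and that of N6-C2, 0.23, are about the same. C8-C1 has covered 25% of the way to its product bond order at the transition state, and N6-C2 has covered 24% of the way to its product bond order. On average the two forming bonds stand at 24% of their change in bond order. Inside the partners, the calculation shows a bond order of 2.08 for C8-N9, a bond order of 1.65 for C1-C2 and a bond order of 1.43 for N9-N6. The saddle point carries a synchronicity of 0.97 at the transition state. The blind forecast that the transition state would be early holds: the saddle point is early. The path has a single stage, and at the transition state, C8-C1 and N6-C2 are about equally far along.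

Has charge moved between the partners by then? Partner A has given up 0.04 e of charge at the transition state, and partner B has taken up 0.04 e of charge at the transition state. Look at one atom as well: C8 shows a charge of -0.07 e on C8 at the reactant end of the path and then a charge of 0.02 e on C8 at the transition state.

The frontier orbitals of the free partners allow two pairings. The gap from the HOMO of partner A to the LUMO of partner B at B3LYP-D3(BJ)/def2-SVP, 6.2 eV, is smaller than the gap from the HOMO of partner B to the LUMO of partner A at B3LYP-D3(BJ)/def2-SVP, 6.5 eV.

That leaves the energy, the last question of the three. Unless something else is named, barriers are counted from the complex of the two partners and given in electronic energy, in the gas phase, at PBE0-D3(BJ)/def2-TZVP//B3LYP-D3(BJ)/def2-SVP. One helpful view looks at the price of distorting each partner and at the interaction between them. The electronic distortion energy of partner B at B3LYP-D3(BJ)/def2-SVP in the gas phase, 5.8 kcal/mol, is smaller than that of partner A, 11.2 kcal/mol. Against these costs stands an electronic interaction energy of -11.7 kcal/mol between the two distorted partners at the transition state at B3LYP-D3(BJ)/def2-SVP in the gas phase. The step as a whole comes to a -63.1 kcal/mol reaction energy between the minima at the two ends of the path, in electronic energy at PBE0-D3(BJ)/def2-TZVP//B3LYP-D3(BJ)/def2-SVP in the gas phase.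

Finally, the height of the barrier itself. On the geometries optimised at B3LYP-D3(BJ)/def2-SVP, the saddle point's and those of the minima on both sides, the barrier in electronic energy above the complex of the two partners in the gas phase comes to 10.5 kcal/mol at B3LYP-D3(BJ)/def2-SVP, 11.9 kcal/mol at B3LYP-D3(BJ)/def2-TZVP, 13.0 kcal/mol at M06-2X/def2-TZVP, 10.0 kcal/mol at PBE0-D3(BJ)/def2-SVP and 11.1 kcal/mol at PBE0-D3(BJ)/def2-TZVP. The blind forecast of 14.0 kcal/mol for the barrier in electronic energy above the complex of the two partners at PBE0-D3(BJ)/def2-TZVP//B3LYP-D3(BJ)/def2-SVP in the gas phase came out 2.9 kcal/mol too high.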